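A: The reaction as drawn is `COC[C:8](=O)[O:7]/[CH:3]=[CH:5]\[CH:1]=[N:4]\C>>COC[C:8](=O)[N:4](C)/[CH:1]=[CH:5]\[CH:3]=[O:7]`. The forecaster pictured N4 attacking C8 and O7 leaving in the same event.

B: What does the drawing give us?

A: C8 carries the methoxymethyl group and a carbonyl oxygen. O7 ties C8 to the chain of C3, C5 and C1, which ends in N4 with its methyl group. N4-C8 forms and O7-C8 breaks. C3-O7 and C1-C5 rise to double bonds, while N4-C1 and C5-C3 drop to single bonds. The step drawn here, read from left to right, is a 1,5-shift of an acyl group from oxygen to nitrogen.

B: How good did the nitrogen look as an attacker?

A: The forecaster judged N4 only a moderate nucleophile. It reasoned, mistakenly, that the imine lone pair would be somewhat tied into the conjugated system; that pair in fact lies in the plane of the imine, orthogonal to the π system. It thought the methoxymethyl group would pull electron density from the carbonyl and make C8 more electrophilic.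

B: And the leaving end?

A: The forecaster argued that the freed electron pair on O7 would become the carbonyl of the conjugated aldehyde, a good sink. It reasoned that the chain could shuttle charge from the attacking nitrogen to the departing oxygen.

B: So one event, or an intermediate on the way?

A: The forecaster concluded that the step should be concerted and reasonably synchronous. An amide carbonyl and an aldehyde carbonyl should replace an ester carbonyl and an imine, and the forecaster reasoned that this would favour the product. The forecaster inferred the height of the barrier from that downhill transfer through a cyclic array.

B: What shape did it give the saddle point?

A: The forecaster pictured a central transition state, with the forming bond partly made and the breaking bond stretched by a similar amount. It expected O7-C8 to be slightly longer than N4-C8 there.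

B: Then to the energies.

A: For these, the level is ωB97M-V/def2-TZVP//B3LYP-D3(BJ)/def2-SVP in the gas phase and the energies are given in electronic energy, unless something else is named; a barrier is counted from the reactant at its lowest located minimum. The calculation gives a reaction energy of -5.8 kcal/mol in electronic energy between the separate, relaxed molecules of the two sides at ωB97M-V/def2-TZVP//B3LYP-D3(BJ)/def2-SVP in the gas phase.

B: And the climb?

A: The computed path has a barrier in electronic energy above the reactant at its lowest located minimum at ωB97M-V/def2-TZVP//B3LYP-D3(BJ)/def2-SVP in the gas phase that comes to 12.3 kcal/mol. The blind forecast of 23.0 kcal/mol for the barrier in electronic energy above the reactant at its lowest located minimum at ωB97M-V/def2-TZVP//B3LYP-D3(BJ)/def2-SVP in the gas phase was 10.7 kcal/mol too high.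

B: Now the forming bond.

A: The optimised structures have an N4-C8 distance of 1.41 Å at the product end of the path and an N4-C8 distance of 1.87 Å at the transition state. The forecast of 1.72 Å for N4-C8 was 0.15 Å too short, which counts as a hit.

B: And the breaking bond?

A: That bond has an O7-C8 distance of 1.38 Å at the reactant end of the path and an O7-C8 distance of 1.54 Å at the transition state. The forecast of 1.80 Å for O7-C8 was 0.26 Å too long.

B: What about the bonding at the saddle point?

A: Bond orders are Wiberg bond orders in the IAO basis and charges are IAO charges, at B3LYP-D3(BJ)/def2-SVP. The two bonds in question show an N4-C8 bond order of 0.44 at the transition state and an O7-C8 bond order of 0.70. In the chain there are an N4-C1 bond order of 1.68 and a C5-C3 bond order of 1.58, along with a C1-C5 bond order of 1.21 and a C3-O7 bond order of 1.23.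

B: How far along is that?

A: N4-C8 has made 39% of its change in bond order, and O7-C8 has made 28% of its change in bond order. The two forming and breaking bonds have made 33% of their change in bond order on average, and the calculation gives a synchronicity of 0.83 at the transition state. The blind forecast that the transition state would be central does not hold: the saddle point is early.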